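The bonds to make and break, read off `CC[S@@:8]([CH2:9][CH3:2])=[N:1]S(=O)(=O)c1cccnc1>>[CH2:2]=[CH2:9].CC[S:8][NH:1]S(=O)(=O)c1cccnc1`: H2-N1 forms, while H2-C2 and C9-S8 break.

As drawn, from left to right, this step is a syn elimination of a sulfilimine over five centres, the nitrogen taking the beta hydrogen, giving an alkene and a sulfenamide.

Start with the reactant, a single molecule. Its central sulfur, S8, carries two ethyl groups and a double bond to the nitrogen N1. N1 carries a sulfonyl group, and the sulfonyl sulfur is attached to a pyridine ring, at a ring carbon separated from the ring nitrogen by one carbon. No formal charge is drawn on any atom on either side of the arrow.

One ethyl group is the reacting one. C9 is its methylene carbon, bonded to S8, and C2 is its methyl carbon, with three hydrogens, H2 among them. H2 passes from C2 to N1, which has no hydrogen in the reactant. C9 leaves S8, and C2-C9 rises to a double bond. C2 and C9 come away as ethene, each with two hydrogens.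

The second product is the sulfenamide. Its sulfur S8 has the remaining ethyl group on one side and N1 on the other. The sulfur-nitrogen bond, drawn double in the reactant, is drawn single here. N1 now bears the former H2 and the sulfonyl group, with the pyridine ring still on that sulfonyl sulfur.

Barriers are told in electronic energy, at B3LYP-D3(BJ)/def2-SVP; nothing was optimised in a solvent model: the gas-phase geometries are kept, and the energy in such a model is computed on them as they are; every barrier is taken from the reactant at its lowest located minimum. In the gas phase this step's barrier is 23.7 kcal/mol; in a conductor-like polarizable continuum model of acetonitrile it is 27.7 kcal/mol, a shift of +4.0 kcal/mol with the change of medium. In the class as counted, 75 steps, the shifts centre on a median of +3.2 kcal/mol, with eight of ten inside +1.2 kcal/mol to +4.6 kcal/mol; this step is one of the counted; it lies within that span. If a further step of this class is in question, the class's rule gives that step's barrier in the conductor-like model of acetonitrile as the one in the gas phase plus 3.2 kcal/mol, in most cases within 2.0 kcal/mol, the farthest that the span runs from its median; what the margin covers is the shift's spread among the counted steps, not a model's error; the margin of this class is larger than half of its median shift (2.0 kcal/mol against 3.2 kcal/mol): in eight of ten counted steps the barrier shifts the same way, by +1.2 kcal/mol at one end and +4.6 kcal/mol at the other. For the step at hand, 23.7 kcal/mol plus 3.2 kcal/mol gives 26.9 kcal/mol, and the calculation in the conductor-like model of acetonitrile has 27.7 kcal/mol; the two lie 0.8 kcal/mol apart, inside the margin; had nothing been added, 4.0 kcal/mol would lie between the two.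

How often such an estimate holds was counted on some computed cases of the class; for further cases it may hold less often.

With the geometries unchanged, a better level, ωB97M-V/def2-TZVP, gives this step a gas-phase barrier of 35.4 kcal/mol.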